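`Cl[C:5]([CH:3]=[C:7]=[O:2])=[O:1].Cl[C:4]#[CH:6]>>Cl[c:5]1[cH:3][c:7](=[O:2])[c:4](Cl)[cH:6][o:1]1`

`Cl[C:5]([CH:3]=[C:7]=[O:2])=[O:1].Fc1ccc([C:4]#[CH:6])cc1>>Fc1ccc(-[c:4]2[c:7](=[O:2])[cH:3][c:5](Cl)[o:1][cH:6]2)cc1`

The two reactions drawn here belong to one class: read from left to right, each is a [4+2] cycloaddition of an alpha-oxoketene with an alkyne to a 4H-pyran-4-one.

The single change between the two structures is the group on C4 of the alkyne: the chloro member has a chlorine atom there, the 4-fluorophenyl member a 4-fluorophenyl group. Within that group, the fluorine atom stands on the ring carbon opposite the one bonded to C4. The other alkyne carbon, C6, bears a hydrogen atom in both members. The alpha-oxoketene is identical in the two reactions: C5 bears a chlorine atom and a double bond to O1, C3 bears a hydrogen atom, and C7 is the ketene carbon, doubly bonded to both C3 and O2. Two bonds form and none breaks. O1-C6 forms at one end of the alkyne and C7-C4 forms at the other, which closes a ring through O1, C5, C3, C7, C4 and C6. Within the ketene partner, O1-C5 drops to a single bond, C5-C3 rises to a double bond and C3-C7 drops to a single bond. C6-C4, a triple bond in the alkyne, is a double bond in the product. The changed group stands on an atom that gains a bond: C4, the new partner of C7. Each product is a six-membered ring with one ring oxygen atom and a carbonyl group outside the ring. O2 remains on C7 as that carbonyl oxygen. The chloro member's product carries chlorine atoms on C4 and C5; the 4-fluorophenyl member's product carries the 4-fluorophenyl group on C4 and a chlorine atom on C5.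

Electronic energy and the gas phase apply to every barrier here; the zero of both barriers is the separated molecules; which barrier is the lower is said only for gaps over 1.0 kcal/mol; the geometries come from B3LYP-D3(BJ)/def2-SVP for both levels.

The chloro member's barrier stands at 30.1 kcal/mol and the 4-fluorophenyl member's at 29.0 kcal/mol at M06-2X/def2-TZVP: the two lie 1.1 kcal/mol apart, and the 4-fluorophenyl member has the lower barrier.

At ωB97M-V/def2-TZVP, the chloro member has a barrier of 28.5 kcal/mol and the 4-fluorophenyl member one of 27.4 kcal/mol: the 4-fluorophenyl member has the lower barrier, by 1.1 kcal/mol.

The barriers move by -1.6 kcal/mol for the chloro member and by -1.6 kcal/mol for the 4-fluorophenyl member between M06-2X/def2-TZVP and ωB97M-V/def2-TZVP: taken as the 4-fluorophenyl member's barrier less the chloro member's, the gap is -1.1 kcal/mol before the change and after, the same to the tenth.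

Over 333 counted pairs, made of 229 reactions of this class, the same change of level moves a barrier by 0.9 kcal/mol in the median and a pair's gap by 0.3 kcal/mol, sizes without sign; eight of ten gaps move by 0.5 kcal/mol or less; counted over the 231 pairs whose gap is called at M06-2X/def2-TZVP: the same order at ωB97M-V/def2-TZVP in 212, the other order in none, too close to call in 19; the count takes in this pair too.

For a further pair of this class, carry the gap over from M06-2X/def2-TZVP to ωB97M-V/def2-TZVP unchanged and allow 0.5 kcal/mol, which covers eight cases of ten; a barrier by itself moves by 0.9 kcal/mol in the median, at least twice as far as a gap (0.3 kcal/mol); these numbers are on the change of level alone, not on how true either level is.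

For this pair the gap's move is 0.0 kcal/mol: within the 0.5 kcal/mol that covers eight cases of ten; the pair's order holds: the 4-fluorophenyl member has the lower barrier at M06-2X/def2-TZVP and at ωB97M-V/def2-TZVP.

How often such an estimate holds was counted on some computed cases of the class; for further cases it may hold less often.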